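How high is the barrier for this step? Turn to the drawing. `[RhH2+:4]<-1<-2(<-[OH]C)(<-[P:3](c3ccccc3[P:2]1(C)C)(C)C)<-[CH2:1]=[CH:6]2C(C1=C(O)C(=O)c2ccccc2C1=O)(C)C>>[RhH+:4]<-1([C@H:6]([CH3:1])C(C)(C)C2=C(O)C(c3c(cccc3)C2=O)=O)(<-[OH]C)<-[P:3](c2ccccc2[P:2]1(C)C)(C)C` Arrows mark atoms through which ligands lend electrons to the metal, and arrows from neighbouring carbons stand together for one side-on hold. The drawing shows an insertion of an alkene into one rhodium-hydrogen bond of a cationic dihydride. What sits on the metal? The ligands of Rh4 at the start include bis(dimethylphosphino)benzene and methanol. Beside them Rh4 holds H4, a further hydrogen and the alkene C1-C6, side-on. The carbon C6 carries a quaternary carbon with a pair of methyl groups and a hydroxyquinone ring fused to a benzene ring. The alkene starts lined up with the bond from Rh4 to H4, so no turn is in the barrier. OrbMol v2 (a neural network potential) provided both energies and geometries.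

The forecaster saw the drawing, the type of step and a note on the start, and no number, and reasoned that a cationic, electron-poor metal held by a small, strongly donating chelating diphosphine, with weakly held methanol as a spectator, would pass H4 to C1 easily. The forecaster judged that the aligned alkene needed little reorganization and that the other hydride on the metal activated H4, as the pair competed for electron density. H4 was heading for the unhindered terminal carbon C1, the forecaster reasoned, while the metal kept C6, next to a quaternary carbon with its methyl groups and its bulky hydroxyquinone ring. That crowding looked like the main penalty to the forecaster, who took it to raise the barrier slightly and trim the driving force through a long, strained Rh4-C6 bond, although the small phosphine methyls limited the clash and the polar quinone oxygens or hydroxyl perhaps offered the cation some electrostatic help. Turning a side-on alkene and a metal-hydride bond into a carbon-hydrogen bond and a metal-alkyl bond seemed modestly downhill to the forecaster, and with an open site in the product, perhaps eased by an agostic contact, only moderate exothermicity was foreseen. The forecaster pictured the saddle point as fairly early, with Rh4-H4 stretched only modestly.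

Now take the calculation. OrbMol v2 approximates ωB97M-V/def2-TZVPD, and a small network taught at this level on like steps corrected its electronic energies. The complex is a singly charged cation, taken without a counterion. Barriers start from the starting form, in gas-phase electronic energy. The step has a barrier of 3.0 kcal/mol. One initial conformer stands behind the barrier. One arrangement of the ligands was computed. The guess for the barrier, 8.0 kcal/mol, ended up 5.0 kcal/mol too high. Electronic energies hold no zero-point energy, while a hydrogen moves in this step.

What of the end of the step? The second minimum sits 3.2 kcal/mol below the first. The guess for end minus start, -7.0 kcal/mol, ended up 3.8 kcal/mol too low. The step also has a return barrier of 6.2 kcal/mol.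

What happens at the metal? C1-H4 forms, and Rh4-H4 and Rh4-C1 pass into an agostic contact. Rh4-H4 moves from 1.58 Å in the starting form to 1.62 Å at the top of the barrier and to 1.84 Å in the final form. The forecast of 1.66 Å for Rh4-H4 in the transition structure turned out 0.04 Å too long. Rh4-C1 passes from 2.25 Å through 2.24 Å at the top of the barrier to 2.31 Å. Read the carbons next. C6-C1 stands at 1.42 Å at the top of the barrier, against 1.37 Å in the starting form and 1.50 Å in the final form. Rh4-C6 runs from 2.16 Å at the top of the barrier to 2.07 Å in the final form. Turn then to the chelate. Rh4-P2 passes from 2.36 Å through 2.32 Å at the top of the barrier to 2.23 Å. At the top of the barrier Rh4-P3 comes to 2.30 Å; it is 2.25 Å in the starting form and 2.35 Å in the final form. Finish with the moving hydrogen. C1-H4 is 1.18 Å in the final form. No length is given for C1-H4 in the transition structure, where the method is less sure. At the end H4 and C1 are held by Rh4 in an agostic contact, which the drawing does not show.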